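`Br/[C:4](=[CH:2]/[CH:3]=[CH2:5])[CH:7]=[CH2:8]>>Br[C:4]1=[CH:7][CH2:8][CH2:5][CH:3]=[CH:2]1`

`CC(=O)c1ccc(/[C:4](=[CH:2]/[CH:3]=[CH2:5])[CH:7]=[CH2:8])cc1>>CC(=O)c1ccc([C:4]2=[CH:7][CH2:8][CH2:5][CH:3]=[CH:2]2)cc1`

The pair shown is made of two reactions of a single class: each time, from left to right as drawn, a 6 pi electrocyclic ring closure.

One group is all that separates the two drawings: C4 carries a bromine atom in the bromo member and a 4-acetylphenyl group in the 4-acetylphenyl member. On the left-hand side of each reaction stands an open chain of six carbons, in the order C5, C3, C2, C4, C7, C8, with a methylene group at each end. The right-hand side holds a six-membered carbon ring. The bond found there and missing on the left-hand side is C5-C8, a new single bond that joins the two chain ends and closes the ring. C5-C3, C2-C4 and C7-C8 each drop to a single bond, and C3-C2 and C4-C7 each rise to a double bond. No pair of bonded atoms comes apart. All of this reads the same for both members. The changed group stands on C4 on both sides of the arrow. C4 is one of the atoms whose bonds change, through C2-C4 and C4-C7, and it is not an end of the new bond. In the bromo member the bromine atom itself is the attached atom. In the 4-acetylphenyl member a carbon of the benzene ring is attached to C4, and the acetyl group stands on the opposite carbon of that benzene ring, on no atom whose bonds change and next to none.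

Which member has the lower, that is the more negative, reaction energy is said only for differences above 1.0 kcal/mol; only the medium changes; the reaction energies stay electronic and at B3LYP-D3(BJ)/def2-SVP; reactants and products keep their gas-phase structures, and the solvent model is applied to these in a single-point calculation; a reaction energy is, for both members, the difference between the reactant and the product, each at its lowest located minimum, left-hand side subtracted from right-hand side.

In the gas phase the reaction energy of the bromo member is -17.3 kcal/mol and that of the 4-acetylphenyl member -18.8 kcal/mol: a difference of 1.5 kcal/mol, and the 4-acetylphenyl member lies lower.

The bromo member's reaction energy in a conductor-like polarizable continuum model of acetonitrile amounts to -16.8 kcal/mol, the 4-acetylphenyl member's to -18.4 kcal/mol, so that the 4-acetylphenyl member lies 1.6 kcal/mol lower.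

On paper, the 4-acetylphenyl member's reaction forwards and the bromo member's backwards add up to an exchange, whose energy is the 4-acetylphenyl member's reaction energy less the bromo member's.

On going from the gas phase to the conductor-like model of acetonitrile the reaction energy of the bromo member shifts by +0.5 kcal/mol, the one of the 4-acetylphenyl member by +0.4 kcal/mol; that takes the difference from -1.5 kcal/mol to -1.6 kcal/mol: a change of 0.1 kcal/mol.

The count for this class covers 146 pairs built from 97 reactions: the median sizes are 0.4 kcal/mol for the shift of a reaction energy and 0.2 kcal/mol for the change of a difference; in eight pairs out of ten the change stays at 0.6 kcal/mol or less; a lower member is named in the gas phase in 101 pairs; in the conductor-like model of acetonitrile that member stays lower in 92, gives way in none, and the call is too close in 9; this pair was itself counted for the class.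

If a further pair from the class is to be judged, take the difference as it stands in the gas phase and use that value in the conductor-like model of acetonitrile: eight pairs out of ten stay within 0.6 kcal/mol; in 92 of the 101 ranked pairs the lower member stays the same; single reaction energies are shifted at least twice as much, 0.4 kcal/mol against 0.2 kcal/mol in the median; the counts compare one setting with the other and give no verdict on the continuum model.

In this pair the difference changes by 0.1 kcal/mol, within the rule's 0.6 kcal/mol; the 4-acetylphenyl member stays the lower member, in the gas phase and in the conductor-like model of acetonitrile.

How often such an estimate holds was counted on some computed cases of the class; for further cases it may hold less often.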